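What are the barrier and the transition-state lengths of the two new bonds in the step `c1(-c2ccncc2/[CH:1]=[CH:2]/C(Nc2ccccc2)=O)cnn(c1)C.o1[cH:4][cH:7][cH:5][cH:8]1>>c1c(cnn1C)-c1ccncc1[C@@H:1]1[C@H:8]2O[C@H:4]([CH:7]=[CH:5]2)[C@H:2]1C(Nc1ccccc1)=O`?

On seeing the structures, the forecaster reasoned that the furan would be a poor diene because it would give up aromatic stabilization at the saddle point. The forecaster had the structures, the changing bonds, the method and what was asked, but no number. The forecaster judged that the alkene between C1 and C2 would be only moderately activated. It reasoned that an amide would be a weaker acceptor than an ester or anhydride because its nitrogen would donate into the carbonyl. It thought that the pyridine ring would add only some electron withdrawal. The forecaster expected the alkene to lose conjugation on reaction. The forecaster concluded that these points would raise the intrinsic barrier. Against that, the forecaster reasoned that dispersion contact between the furan and the aromatic or amide groups would lower the electronic barrier. It assumed that the lack of thermal and entropic terms would help as well.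

For the geometry, the forecaster reasoned that polarization from the carbonyl would make C1 the electrophilic end of the alkene. It expected the nucleophilic carbon C8 of the furan to bond to C1 ahead of the other pair. The forecaster thought that benzylic stabilization favouring bonding at C2 would reduce this preference. It therefore expected C1-C8 to be the shorter forming bond at the saddle point and C2-C4 the longer one.

The drawn structures give the frame. In the reactants C4 and C8 are the two furan carbons bonded to oxygen, C1 carries the pyridine ring and C2 carries the amide carbonyl. In the product C1-C8 and C2-C4 are new bonds, an oxygen bridges C4 and C8, and C5-C7 is a double bond, while C1-C2, C4-C7 and C5-C8 have become single bonds.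

The drawing shows a Diels-Alder reaction.

The structures and energies were obtained with a neural network potential, OrbMol v2. The potential approximates ωB97M-V/def2-TZVPD. Energies and geometries both include a correction from a small network taught on similar steps at the potential's target DFT level.

Counting starts at the isolated molecules, with gas-phase electronic energy.

This step has a barrier that comes to 21.1 kcal/mol. The blind guess of 21.0 kcal/mol for the barrier lies 0.1 kcal/mol under the calculated value. A single starting conformer stands behind the barrier.

The overall balance of the step is an energy change of -9.5 kcal/mol between the separate, relaxed molecules of the two sides.

Next come the bonds at the saddle point. Charges and Wiberg bond orders stem from GFN2-xTB. The alkene unit of the substrate has a bond order of 1.39 for C1-C2 at the saddle point. The furan ring shows a bond order of 1.28 for C8-C5, a bond order of 1.56 for C5-C7 and a bond order of 1.31 for C7-C4. The new bonds carry a bond order of 0.40 for C1-C8 and a bond order of 0.34 for C2-C4.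

The finished bonds measure C1-C8 at 1.56 Å at the product end and C2-C4 at 1.57 Å at the product end. The optimised saddle point then has C1-C8 measuring 2.04 Å in the transition structure. The forecast of 2.11 Å for C1-C8 is 0.07 Å longer than the calculated value. The remaining new bond comes out as C2-C4 at 2.16 Å at the saddle. The forecast of 2.33 Å for C2-C4 is 0.17 Å longer than the calculated value. The carbonyl group on the alkene lies away from the diene (exo), and the other approach is not told here.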